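Which bonds have to be made and broken in `C[C:6]1=[CH:1][C:3](=O)[C@@:2]1(C)c1ccco1>>C/[C:6]([CH:1]=[C:3]=O)=[C:2](/C)c1ccco1`? As drawn, C3-C2 breaks and the four-membered ring opens, and no new bond forms between atoms that were apart. The other three ring bonds stay in place, yet the drawing changes them: C3-C1 rises to a double bond, C6-C2 rises to a double bond, and C1-C6 drops to a single bond. The oxygen stays on C3, the furan ring and one methyl group stay on C2, and the other methyl group stays on C6. As drawn, from left to right, this step is an electrocyclic ring opening of a cyclobutenone to a vinylketene.

When I read a computed barrier, I want to know which level it belongs to. How high is the barrier for this step? How far does that number differ from level to level? And what is the energy gap between starting material and product?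

The saddle point and the minima on both sides were optimised at B3LYP-D3(BJ)/def2-SVP, and every other level here is a single point on those geometries. Here the level is B3LYP-D3(BJ)/def2-SVP in the gas phase, energies are told in electronic energy and a barrier is measured from the minimum at the reactant end of the path, save where something else is named.

Starting from the level of the geometry, the step has a barrier that comes to 22.7 kcal/mol above the minimum at the reactant end of the path, in electronic energy at B3LYP-D3(BJ)/def2-SVP in the gas phase. The first single point keeps the basis set of the geometry and gives a barrier that comes to 23.2 kcal/mol above the minimum at the reactant end of the path, in electronic energy at B3LYP/def2-SVP//B3LYP-D3(BJ)/def2-SVP in the gas phase. The second swaps the basis set and brings a barrier that comes to 22.8 kcal/mol above the minimum at the reactant end of the path, in electronic energy at B3LYP-D3(BJ)/6-31G(d)//B3LYP-D3(BJ)/def2-SVP in the gas phase. The third comes out with a barrier that comes to 23.2 kcal/mol above the minimum at the reactant end of the path, in electronic energy at B3LYP/6-31G(d)//B3LYP-D3(BJ)/def2-SVP in the gas phase. The fourth uses another functional and a third basis set, and it gives a barrier that comes to 26.4 kcal/mol above the minimum at the reactant end of the path, in electronic energy at M06-2X/def2-TZVP//B3LYP-D3(BJ)/def2-SVP in the gas phase.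

Now the gap between the two ends, with the levels in the same order. The level of the geometry gives a reaction energy that comes to -1.2 kcal/mol between the minima at the two ends of the path, in electronic energy at B3LYP-D3(BJ)/def2-SVP in the gas phase. The first single point brings a reaction energy that comes to -1.0 kcal/mol between the minima at the two ends of the path, in electronic energy at B3LYP/def2-SVP//B3LYP-D3(BJ)/def2-SVP in the gas phase. The second has a reaction energy that comes to -0.4 kcal/mol between the minima at the two ends of the path, in electronic energy at B3LYP-D3(BJ)/6-31G(d)//B3LYP-D3(BJ)/def2-SVP in the gas phase. The third has a reaction energy that comes to -0.3 kcal/mol between the minima at the two ends of the path, in electronic energy at B3LYP/6-31G(d)//B3LYP-D3(BJ)/def2-SVP in the gas phase. The fourth ends with a reaction energy that comes to -0.7 kcal/mol between the minima at the two ends of the path, in electronic energy at M06-2X/def2-TZVP//B3LYP-D3(BJ)/def2-SVP in the gas phase.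

Back to the barrier: how far does each single point stand from the level of the geometry? For the first, going from B3LYP-D3(BJ)/def2-SVP to B3LYP/def2-SVP//B3LYP-D3(BJ)/def2-SVP, in electronic energy in the gas phase, moves the barrier, counted from the minimum at the reactant end of the path, by 0.5 kcal/mol: the two values count as about the same. For the second, going from B3LYP-D3(BJ)/def2-SVP to B3LYP-D3(BJ)/6-31G(d)//B3LYP-D3(BJ)/def2-SVP, in electronic energy in the gas phase, moves the barrier, counted from the minimum at the reactant end of the path, by 0.1 kcal/mol: the two values count as about the same. For the third, going from B3LYP-D3(BJ)/def2-SVP to B3LYP/6-31G(d)//B3LYP-D3(BJ)/def2-SVP, in electronic energy in the gas phase, moves the barrier, counted from the minimum at the reactant end of the path, by 0.5 kcal/mol: the two values count as about the same. And for the fourth, going from B3LYP-D3(BJ)/def2-SVP to M06-2X/def2-TZVP//B3LYP-D3(BJ)/def2-SVP, in electronic energy in the gas phase, raises the barrier, counted from the minimum at the reactant end of the path, by 3.7 kcal/mol. Outside that comparison, ωB97M-V/def2-TZVP, which benchmarks usually find more accurate, gives this step a reaction energy of +3.1 kcal/mol on the same geometries. Whether the step is uphill or downhill therefore depends on the level. ωB97M-V/def2-TZVP also gives this step a barrier of 28.1 kcal/mol, though there it is not clearly the better level.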